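The forecaster thought first of a carboxyl group walking across a cumulated chain. In `C[N:2]=[C:1]=[C:6](C)[C:8](=O)O` the carboxyl carbon C8 is bonded to C6. In `C[N:2]([C:1]#[C:6]C)[C:8](=O)O` it is bonded to N2. As drawn, N2-C8 forms and C8-C6 breaks, and the four reacting atoms N2, C1, C6 and C8 have to close a ring on the way.

What would move the group? The forecaster pictured the lone pair on N2 adding to C8. It reasoned that the electron pair of the old bond to C6 would fold back toward C1 at the same time. The forecaster judged C8 to be electrophilic because it carries a carbonyl oxygen and a hydroxyl group.

How high would the climb be? The forecaster expected a costly passage, because C1 would have to bend out of the straight line of the cumulene to let the small ring close. It reasoned that the pairing of a nitrogen nucleophile with a carbonyl electrophile should bring the cost below that of a purely hydrocarbon shift.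

Where on the path would the saddle point lie? The forecaster argued that the new conjugation of nitrogen with the carboxyl group would partly pay for the lost ketenimine. A step with little net energy change was expected from that, and the forecaster inferred a central transition state.

How long would the two changing bonds be there? The forecaster expected both to be stretched to a like degree. It thought that the bond to nitrogen should be the shorter of the two, because nitrogen is smaller than carbon.

Now the geometry of the optimised saddle point, which shows a single imaginary frequency of 311i cm-1. The new bond comes up for inspection at once: the structure has an N2-C8 distance of 2.03 Å at the transition state, against an N2-C8 distance of 1.39 Å at the product end of the path. The blind forecast of 1.95 Å for N2-C8 at the transition state came out 0.08 Å too short, which counts as a hit.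

The old bond is next. It starts from a C8-C6 distance of 1.47 Å at the reactant end of the path and stands at a C8-C6 distance of 2.24 Å at the transition state. On this length, the forecast of 2.05 Å for C8-C6 came out 0.19 Å too short.

How far has each bond come in terms of electrons? A word on the measures is needed here: the bond orders are of Wiberg's kind, in the IAO basis and the charges are IAO charges, at B3LYP-D3(BJ)/def2-SVP. The analysis finds N2-C8 with a bond order of 0.27 at the transition state and C8-C6 with a bond order of 0.18. Counted as progress, N2-C8 has covered 22% of the way to its product bond order, while C8-C6 has covered 86% of the way to its product bond order. At the transition state, N2-C8 is less advanced than C8-C6. The chain between them has C1-C6 with a bond order of 2.02 at the transition state and N2-C1 with a bond order of 1.22.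

The charges can be followed on the same three atoms. The migrating carbon is C8 with a charge of 0.51 e at the reactant end of the path and C8 with a charge of 0.59 e at the transition state. Its old partner is C6 with a charge of -0.18 e at the reactant end of the path and C6 with a charge of -0.06 e at the transition state. Its new partner is N2 with a charge of -0.19 e at the reactant end of the path and N2 with a charge of -0.33 e at the transition state.

What does this say about the place of the saddle point on the path? On average the two forming and breaking bonds stand at 54% of their change in bond order. As to position, the blind forecast that the transition state would be central holds: the saddle point is central.

The energy remains. The convention comes once: unless something else is named, an energy here is an electronic energy at ωB97M-V/def2-TZVP on geometries from B3LYP-D3(BJ)/def2-SVP in the gas phase, and a barrier is counted from the minimum at the reactant end of the path. Between its two ends the step has an 11.7 kcal/mol reaction energy in electronic energy between the minima at the two ends of the path at ωB97M-V/def2-TZVP//B3LYP-D3(BJ)/def2-SVP in the gas phase. At this level the step lies further uphill than the forecaster's guess of little net energy change. The passage through the ring of four atoms costs a barrier of 92.2 kcal/mol in electronic energy above the minimum at the reactant end of the path at ωB97M-V/def2-TZVP//B3LYP-D3(BJ)/def2-SVP in the gas phase. The blind forecast of 38.0 kcal/mol for the barrier in electronic energy above the minimum at the reactant end of the path at ωB97M-V/def2-TZVP//B3LYP-D3(BJ)/def2-SVP in the gas phase came out 54.2 kcal/mol too low.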